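`C/[C:1](c1cccc(Cl)c1)=[S+:5]\[O-:9].FC(F)(F)[C:8]#[CH:3]`

Let us begin with what sits on the reacting atoms. C1 carries a methyl group and a chlorophenyl ring, and it is double-bonded to S5, which bears the oxygen O9; the drawing puts a positive charge on S5 and a negative one on O9. Across from it, the alkyne has a trifluoromethyl group on C8 and a lone hydrogen on C3. Here is the step on the board: `C/[C:1](c1cccc(Cl)c1)=[S+:5]\[O-:9].FC(F)(F)[C:8]#[CH:3]>>C[C@:1]1(c2cccc(Cl)c2)[S:5][O:9][CH:3]=[C:8]1C(F)(F)F`.

As drawn, from left to right, this step is a 1,3-dipolar cycloaddition of a sulfine (a thiocarbonyl oxide) to an alkyne.

Two new bonds appear, C1-C8 and O9-C3, and the product has a five-membered ring running through C1, S5, O9, C3 and C8.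

What did a forecaster make of this from the structures alone? The forecaster reasoned that the carbon-sulfur pi bond of a sulfine would be weak and easily broken. It thought the electron-poor alkyne would be a well-matched partner. The methyl and aryl groups on C1 should raise the barrier, since aryl conjugation would be lost at the saddle point. For the overall energy, the forecaster reasoned that strong sigma bonds would replace a weak carbon-sulfur pi bond and an alkyne pi bond. The loss of aryl conjugation and a weak sulfur-oxygen single bond kept in the ring should stand against this. The forecaster expected a clearly exothermic step.

Now, what do we write down as the barrier? Let us fix our terms: what follows is electronic energy at ωB97M-V/def2-TZVP on geometries from B3LYP-D3(BJ)/def2-SVP in the gas phase wherever nothing else is named, with each barrier counted from the separated molecules. On that footing the calculation finds a barrier of 17.4 kcal/mol in electronic energy above the separated molecules at ωB97M-V/def2-TZVP//B3LYP-D3(BJ)/def2-SVP in the gas phase.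

The blind forecast of 18.0 kcal/mol for the barrier in electronic energy above the separated molecules at ωB97M-V/def2-TZVP//B3LYP-D3(BJ)/def2-SVP in the gas phase came out 0.6 kcal/mol too high, which counts as a hit.

The same saddle point can be quoted in other kinds of energy, and we go through them in turn. Adding zero-point energy brings us to a barrier of 18.5 kcal/mol in electronic energy with zero-point energy above the separated molecules at ωB97M-V/def2-TZVP//B3LYP-D3(BJ)/def2-SVP in the gas phase.

The enthalpy of activation is the difference in heat content between the saddle point and the separated molecules at constant pressure, which means the electronic energy plus zero-point and thermal energy. Written that way, the step has a barrier of 18.0 kcal/mol in enthalpy above the separated molecules at ωB97M-V/def2-TZVP//B3LYP-D3(BJ)/def2-SVP in the gas phase.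

Next on the board comes the harmonic free energy, with a barrier of 31.6 kcal/mol in free energy (harmonic, 1 atm) above the separated molecules at ωB97M-V/def2-TZVP//B3LYP-D3(BJ)/def2-SVP in the gas phase. Seen as a shift, going from electronic energy to free energy (harmonic, 1 atm) at B3LYP-D3(BJ)/def2-SVP in the gas phase raises the barrier, counted from the separated molecules, by 14.2 kcal/mol. Treating the low modes after Grimme, we write a barrier of 32.5 kcal/mol in free energy (low modes after Grimme, 1 atm) above the separated molecules at ωB97M-V/def2-TZVP//B3LYP-D3(BJ)/def2-SVP in the gas phase.

Now we change the standard state. The harmonic treatment then gives a barrier of 29.7 kcal/mol in free energy (harmonic, 1 M) above the separated molecules at ωB97M-V/def2-TZVP//B3LYP-D3(BJ)/def2-SVP in the gas phase. With the low modes after Grimme, the entry becomes a barrier of 30.6 kcal/mol in free energy (low modes after Grimme, 1 M) above the separated molecules at ωB97M-V/def2-TZVP//B3LYP-D3(BJ)/def2-SVP in the gas phase.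

Where does the step lead? The path ends on a -48.0 kcal/mol reaction energy in electronic energy between the minima at the two ends of the path at ωB97M-V/def2-TZVP//B3LYP-D3(BJ)/def2-SVP in the gas phase. The same two minima carry a -55.4 kcal/mol reaction energy in electronic energy between the minima at the two ends of the path at B3LYP-D3(BJ)/def2-SVP in the gas phase. The relaxed molecules show a -54.4 kcal/mol reaction energy in electronic energy between the separate, relaxed molecules of the two sides at ωB97M-V/def2-TZVP//B3LYP-D3(BJ)/def2-SVP in the gas phase.

The blind forecast of -38.0 kcal/mol for the reaction energy in electronic energy between the separate, relaxed molecules of the two sides at ωB97M-V/def2-TZVP//B3LYP-D3(BJ)/def2-SVP in the gas phase came out 16.4 kcal/mol too high.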